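Look at the reaction as drawn: `CC(C)c1cc[n:2][c:5]([N:4]=[N+:6]=[N-:3])c1>>CC(C)c1cc[n:2]2[c:5](c1)[n:4][n:6][n:3]2`. What sits on the reacting atoms? On the left you have `CC(C)c1cc[n:2][c:5]([N:4]=[N+:6]=[N-:3])c1`, a pyridine ring with an azide chain on the ring carbon C5. C5 stands directly next to the ring nitrogen N2, and its other ring neighbour is a carbon bearing only hydrogen. N2 carries no substituent, and its other ring neighbour is also a carbon bearing only hydrogen.

Where is the one remaining group? Walk round the ring from C5, away from N2: past that hydrogen-bearing carbon you arrive at the carbon with the isopropyl group. This carbon stands opposite N2 across the ring. You will find the isopropyl group on no reacting atom and on no direct neighbour of N2 or C5.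

Now read the chain. N4 is the atom bonded to C5, N6 is the central atom with the formal plus charge, and N3 is the end atom with the formal minus charge. On the right you have `CC(C)c1ccn2nnnc2c1`, which shows no formal charges. What kind of skeleton is that? A six-membered ring shares an edge with a five-membered ring, and the isopropyl group is still in its place on the six-membered ring.

The step drawn here, read from left to right, is an azide-tetrazole ring closure.

Which bonds change? Follow the atoms round the new ring: N2, N3, N6, N4, C5 and back to N2. One new bond closes it, N2-N3, joining the end of the chain to the ring nitrogen. That bond is the only one that forms, and the drawing shows no bond lost. C5-N4, a single bond in the azide as drawn, gains double-bond character in the new ring. N6-N3 is the other bond to keep your eye on: it is drawn double in the azide, at the end of the chain that now attaches to N2.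

So you have one forming bond and two bonds between atoms already joined, all within five atoms. How far along the path does the saddle point lie?

A bond's progress is the share made of its change in Wiberg bond order from end to end of the path; the energies, electronic, in the gas phase, at B3LYP-D3(BJ)/def2-SVP, count from the minimum at the reactant end of the path. 20.3 kcal/mol is the barrier, +1.0 kcal/mol the reaction energy. At the saddle point N2-N3 measures 1.99 Å (bond order 0.44). At the saddle point the forming bond has come 36% of its way; its class, 382 steps computed alike, has a median of 36%, with eight of ten from 23% to 39%: this step lies inside that span. Up to a reaction energy of +0.9 kcal/mol, their median, these steps make up the half with the lower reaction energies, with saddle points at a median of 25%; the other half at 38%: in this class the bonds have come less far at the saddle points of the steps with the lower reaction energies; this step is of the half with the higher reaction energies. Beside two other classes computed alike, from the most downhill on, each with its median reaction energy and the median of how far the bonds have come at its saddle points: an allylboration of an aldehyde, 67 steps: -36.4 kcal/mol, 38%; a propargyl Claisen-type [3,3]-sigmatropic rearrangement to an allene, 120 steps: -24.9 kcal/mol, 38%; this step's class, 382 steps: +0.9 kcal/mol, 36%. In this step's class the bonds have come within 13 points of the class's median in eight of ten or more of the steps: so much to allow for on a next step of the class; less far the lower that next step's reaction energy. This step's reaction energy is better taken from ωB97M-V/def2-TZVP, which on the same geometries gives -4.8 kcal/mol. In electronic energy the step is therefore downhill, not uphill. At ωB97M-V/def2-TZVP the median reaction energy for this step's class would be about -5 kcal/mol in place of +0.9 kcal/mol, so over half of the steps counted for it are downhill, not uphill.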